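Exam question: in the step `C/[N+:5]([O-:7])=[CH:1]/C#N.CS(=O)(=O)/[N:3]=[CH:8]/C>>CS(=O)(=O)[N:3]1[C@@H:1](C#N)[N:5](C)[O:7][C@H:8]1C`, which bonds change between the labelled atoms, and what barrier does the step carry? The nitrone carbon C1 bears a cyano group and one hydrogen, and it is double-bonded to N5, a positively charged nitrogen that also carries a methyl group and the negatively charged oxygen O7. In the imine, the carbon C8 bears a methyl group and one hydrogen, and its double bond runs to N3, which carries the methylsulfonyl group. The step drawn here, read from left to right, is a 1,3-dipolar cycloaddition of a nitrone to an imine. Two bonds form: C1-N3 joins the nitrone carbon to the imine nitrogen, and O7-C8 joins the nitrone oxygen to the imine carbon. C1-N5 drops to a single bond, and N3-C8 drops to a single bond. The formal charges on N5 and O7 are gone in the product. The new bonds close a five-membered ring, and C1 and C8 are drawn there as stereocentres. The structures are the gas-phase ones throughout, and a solvent model is laid on them in single-point calculations; every barrier here is an electronic energy at B3LYP-D3(BJ)/def2-SVP; the zero of every barrier is the separated molecules. This step's barrier is 6.7 kcal/mol in a conductor-like polarizable continuum model of acetonitrile and 6.4 kcal/mol in the SMD (solvation model based on density) continuum model of acetonitrile; the shift with the change of model is -0.3 kcal/mol. Across the 65 steps counted in this class, this change of model moves the barrier by -1.1 kcal/mol in the median; -1.7 kcal/mol to -0.6 kcal/mol covers eight of ten steps; this step, itself counted, lies above that span. Should a further step of the class come up, take 1.1 kcal/mol off the value in the conductor-like model of acetonitrile, and the result estimates that step's barrier in the SMD model of acetonitrile; that estimate has a margin of 0.6 kcal/mol, the farthest that the span runs from its median; the margin speaks of the shift alone and leaves open whether either model is right; with 0.6 kcal/mol of margin on 1.1 kcal/mol, eight cases of ten share the sign of the shift, while its size runs from -1.7 kcal/mol to -0.6 kcal/mol. This step's barrier by the rule is 6.7 kcal/mol less 1.1 kcal/mol, which is 5.6 kcal/mol; in the SMD model of acetonitrile the calculation finds 6.4 kcal/mol, a distance of 0.8 kcal/mol, outside the margin; with nothing taken off the gap would be 0.3 kcal/mol: on this step the rule does worse than leaving the barrier as it is.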